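How close can somebody get to the barrier and the transition state of this step with nothing but the drawn structures in hand?

Let us begin with what the forecaster could see, and what not. It had the structures, the bonds that change, the level, the medium and the question, and it saw no number of the calculation. The step as drawn is `C[C:4]#[CH:1].C[N:3](C)[C:6](=O)O>>C/[C:4](=[CH:1]/[C:6](=O)O)[N:3](C)C`. Partner A is `C[N:3](C)[C:6](=O)O`, which bears N3 and C6, and partner B is `[CH:1]#[C:4]C`, which bears C1 and C4.

Read the drawing with me. In partner A, N3 carries two methyl groups and is bonded to C6, and C6 bears a doubly bonded oxygen and a hydroxyl group. In partner B, C1 is the terminal carbon of the triple bond and C4 carries the methyl group. In the product, C6 is bonded to C1 and N3 is bonded to C4. Two bonds form, C6-C1 and N3-C4, and one breaks, N3-C6. C4-C1, drawn triple in partner B, is drawn double in the product. The reacting atoms N3, C6, C1 and C4 make up a ring of four atoms at the transition state.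

The forecaster reasoned that the dimethylamino nitrogen would push and the carboxyl group would pull, and that this would lower the cost somewhat. The forecaster argued that the ring of four atoms would still be a costly shape, that the triple bond would have to bend, and that a strong nitrogen-carbon bond would have to break with no catalyst or proton relay. It expected a barrier set by these costs. The forecaster pictured N3 shared between the leaving C6 and the arriving C4. The forecaster reasoned that N3-C6 would stay stretched but substantially intact because that bond would be polar and, it mistakenly supposed, the carboxyl carbon would be good at stabilising negative charge; in fact that carbon is the positive end of the bond and is poor at bearing negative charge itself. It expected N3-C4 to be somewhat longer than N3-C6. The forecaster concluded that the transition state would sit roughly midway along the path and would be central.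

Now to the calculation, and to the height of the climb. The level is M06-2X/def2-TZVP//B3LYP-D3(BJ)/def2-SVP in the gas phase and the energies are given in electronic energy, unless something else is named; a barrier is counted from the separated molecules. On the geometries optimised at B3LYP-D3(BJ)/def2-SVP, the saddle point's and those of the minima on both sides, the barrier in electronic energy above the separated molecules in the gas phase comes to 48.8 kcal/mol at B3LYP-D3(BJ)/def2-SVP, 49.6 kcal/mol at ωB97M-V/def2-TZVP and 52.2 kcal/mol at M06-2X/def2-TZVP. The blind forecast of 44.0 kcal/mol for the barrier in electronic energy above the separated molecules at M06-2X/def2-TZVP//B3LYP-D3(BJ)/def2-SVP in the gas phase came out 8.2 kcal/mol too low.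

Next comes the geometry of that saddle point, which has a single imaginary frequency of 500i cm-1. Take the breaking bond: the calculation has N3-C6 measuring 1.36 Å at the reactant end of the path, then N3-C6 measuring 1.49 Å at the transition state. The forecast of 1.90 Å for N3-C6 came out 0.41 Å too long. Now the arriving nitrogen: the path ends with N3-C4 measuring 1.37 Å at the product end of the path, and the saddle point has N3-C4 measuring 1.77 Å at the transition state. The forecast of 2.10 Å for N3-C4 came out 0.33 Å too long. The other new bond shows C6-C1 measuring 2.48 Å, and the path ends with C6-C1 measuring 1.46 Å at the product end of the path.

What remains is how the electrons move and how far each bond has come. Bond orders are Wiberg bond orders in the IAO basis and charges are IAO charges, at B3LYP-D3(BJ)/def2-SVP. On the orbitals, the gap from the HOMO of partner A to the LUMO of partner B at B3LYP-D3(BJ)/def2-SVP, 8.0 eV, is smaller than the gap from the HOMO of partner B to the LUMO of partner A at B3LYP-D3(BJ)/def2-SVP, 8.7 eV. Partner A has given up 0.37 e of charge at the transition state, and partner B has taken up 0.37 e of charge at the transition state. The optimised structure has C6-C1 with a bond order of 0.10 at the transition state, N3-C4 with a bond order of 0.56 and N3-C6 with a bond order of 0.86. The triple bond of partner B appears as C4-C1 with a bond order of 2.16. Counted as progress, C6-C1 has made 9% of its change in bond order, N3-C4 has made 45% of its change in bond order, and N3-C6 has made 27% of its change in bond order. At the transition state, N3-C4 is further along than C6-C1. On average the three forming and breaking bonds stand at 27% of their change in bond order at the transition state. The step has a synchronicity of 0.66 at the transition state. The blind forecast that the transition state would be central does not hold: the transition state is early.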